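A: The forecaster could see the structures, the bonds that change, the level and the medium. It could see no number of the calculation, neither an energy nor a length.

B: Then let us have the step as drawn.

A: `CCC[C:8]([O:7][CH2:4][C:2]#[CH:5])=[CH2:1]>>CCC[C:8](=[O:7])[CH2:1][CH:5]=[C:2]=[CH2:4]`

B: What can be read off that by eye?

A: On the left, O7 is bonded to C8 and to C4. C8 carries the propyl group and is double-bonded to the methylene carbon C1. C4 is a methylene joined to C2, and C2 is triple-bonded to the terminal carbon C5. So the chain runs C1, C8, O7, C4, C2, C5. C1-C5 forms between its two ends, and O7-C4 breaks. On the right, C8-O7 rises to a double bond, which gives a ketone at C8. C1-C8 drops to a single bond. C4-C2 rises to a double bond, C2-C5 drops to a double bond, and C5, C2 and C4 make up a terminal allene.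

A: The step drawn here, read from left to right, is a propargyl Claisen-type [3,3]-sigmatropic rearrangement to an allene.

B: What did the forecaster make of the barrier from that alone?

A: The forecaster reasoned that the propyl group on C8 would ease bond formation at C1 a little. It thought that the alkyne would be a stiffer partner than an alkene, with some cost in bending toward the allene. It judged that the barrier would lie in the usual range for thermal rearrangements of simple ethers.

B: And the two changing bonds at the saddle point?

A: The forecaster reasoned that the oxygen lone pairs would help to loosen O7-C4, and that this bond would be clearly stretched. It expected C1-C5 to be still long there.

B: What about the position of the transition state along the path?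

A: The forecaster judged the step moderately exothermic and pictured both bonds partly made and partly broken. It concluded that the transition state would lie in the middle of the path.

B: Then on to the calculation. How are the energies counted?

A: Barriers are counted from the minimum at the reactant end of the path; unless something else is named they are given in electronic energy, in the gas phase, at ωB97M-V/def2-TZVP//B3LYP-D3(BJ)/def2-SVP.

B: How far does a continuum medium move the barrier?

A: Going from the gas phase to the SMD (solvation model based on density) continuum model of acetonitrile at B3LYP-D3(BJ)/def2-SVP, in electronic energy, moves the barrier, counted from the reactant at its lowest located minimum, by 0.4 kcal/mol, which counts as about the same. Going from the gas phase to the SMD (solvation model based on density) continuum model of toluene at B3LYP-D3(BJ)/def2-SVP, in electronic energy, moves the barrier, counted from the reactant at its lowest located minimum, by 0.6 kcal/mol, which counts as about the same.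

B: And the height itself, level by level?

A: The barrier in electronic energy above the minimum at the reactant end of the path in the gas phase, always with the saddle point and the minima on both sides as optimised at B3LYP-D3(BJ)/def2-SVP, comes to 23.8 kcal/mol at B3LYP-D3(BJ)/def2-SVP, 27.6 kcal/mol at M06-2X/6-31G(d), 29.3 kcal/mol at M06-2X/def2-TZVP, 28.5 kcal/mol at ωB97X-D/def2-TZVP and 28.1 kcal/mol at ωB97M-V/def2-TZVP. The blind forecast of 29.0 kcal/mol for the barrier in electronic energy above the minimum at the reactant end of the path at ωB97M-V/def2-TZVP//B3LYP-D3(BJ)/def2-SVP in the gas phase lies 0.9 kcal/mol over the calculated value and counts as a hit.

B: What separates the two ends of the path?

A: The step comes with a -27.1 kcal/mol reaction energy in electronic energy between the minima at the two ends of the path at ωB97M-V/def2-TZVP//B3LYP-D3(BJ)/def2-SVP in the gas phase.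

B: Now the geometry. What does the forming bond look like?

A: The new bond ends with C1-C5 at 1.52 Å at the product end of the path, and the optimised saddle point has C1-C5 at 2.11 Å at the transition state. The forecast of 2.25 Å for C1-C5 is 0.14 Å longer than the calculated value and counts as a hit.

B: And the bond that breaks?

A: The optimised structures give O7-C4 at 1.42 Å at the reactant end of the path and O7-C4 at 1.70 Å at the transition state. On this second distance, the forecast of 2.00 Å for O7-C4 is 0.30 Å longer than the calculated value.

B: What is the motion across the saddle?

A: The saddle point has a single imaginary frequency of 517i cm-1. Of the stretching of the two forming and breaking bonds in the imaginary mode, C1-C5 makes up 52%.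

B: Where does the charge go on the oxygen and on the carbon it parts from?

A: By bond order is meant the Wiberg bond order in the IAO basis, by charge the IAO charge, at B3LYP-D3(BJ)/def2-SVP. For the oxygen the calculation sets a charge of -0.35 e on O7 at the reactant end of the path beside a charge of -0.40 e on O7 at the transition state. The carbon shows a charge of -0.05 e on C4 at the reactant end of the path beside a charge of -0.10 e on C4 at the transition state.

B: And the ends of the new bond?

A: The methylene end shows a charge of -0.35 e on C1 at the reactant end of the path beside a charge of -0.32 e on C1 at the transition state. The alkyne end shows a charge of -0.21 e on C5 at the reactant end of the path beside a charge of -0.17 e on C5 at the transition state.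

B: What are the bond orders at the saddle point?

A: The two reacting bonds stand at C1-C5 with a bond order of 0.39 and O7-C4 with a bond order of 0.60. Around them the chain has C8-O7 with a bond order of 1.28, C4-C2 with a bond order of 1.31 and C1-C8 with a bond order of 1.47. The remaining carbon pair has C2-C5 with a bond order of 2.42.

B: How far have the reacting bonds come, then?

A: C1-C5 has made 39% of its change in bond order, and O7-C4 has made 37% of its change in bond order. The two forming and breaking bonds have made 38% of their change in bond order on average. C1-C5 and O7-C4 are about equally far along at the transition state, and along the path the bonds change in one stage. The blind forecast that the transition state would be central does not hold: the saddle point is early.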